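`O=S(C(C)C)(=O)[N:2]1[CH2:7][CH2:1][CH:5]([CH2:3][CH2:4]1)[C:6](=O)NCc1ccc(cc1Cl)Cl`

The part that moves is the ring C7-C1-C5-C3-C4-N2. Look at what hangs on it: N2 carries an isopropyl sulfonyl group, and C5 carries the amide carbon C6, whose nitrogen leads through a methylene to a dichlorophenyl ring.

`O=S(C(C)C)(=O)[N:2]1[CH2:7][CH2:1][CH:5]([CH2:3][CH2:4]1)[C:6](=O)NCc1ccc(cc1Cl)Cl`

No bond forms or breaks: this is a piperidine ring leaving its chair. Where does C6 stand? C6 on C5 is axial in the starting chair. The path starts from this chair, which need not be the lower one. The origin of both energies and geometries is a neural network potential, OrbMol v2. What does the ring do along this path? The ring sets out as a chair and ends as a boat-like form.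

The forecaster began from cyclohexane, taking its passage from chair to twist-boat as the yardstick, and then looked for features that pulled both the barrier and the end energy down from those values. The sulfonyl group on N2 came first: it drew the lone pair toward sulfur, left N2 flatter than an ordinary amine nitrogen, and softened the torsions about N2-C4 and N2-C7, which the forecaster took to trim the barrier a little. The second feature was the starting chair itself, judged the less favourable one, with C6 pressing on the axial hydrogens at C4 and C7. Leaving the chair let C6 swing toward a pseudo-equatorial or isoclinal place, and that relief seemed likely to help both the barrier and the end energy. Third, the forecaster pictured C5 and N2 as bow and stern of a boat, bringing the amide and the sulfonyl group together, where the amide hydrogen could reach a sulfonyl oxygen or the dipoles could line up in the gas phase. That contact cost strain to reach, so it was thought to help the end form more than the transition state. The isopropyl and dichlorobenzyl groups lay far off and were treated as spectators, and the forecast settled on a barrier somewhat under the cyclohexane value with an end form still above the start.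

Now the calculation. The potential mimics ωB97M-V in def2-TZVPD. How far does the ring pucker along the way? The total pucker of the ring is 0.56 Å in the chair, 0.58 Å at the top and 0.74 Å in the boat-like form. And what happens at N2? In the chair the angle sum at N2 is about 360°, at the top 359°, in the boat-like form about 355°. The zero is the first minimum, with gas-phase electronic energy. The first climb costs a 7.3 kcal/mol barrier. The path was followed from a single initial conformer. How did the forecast fare? The guess for the barrier, 8.5 kcal/mol, came out 1.2 kcal/mol too high. And the end of the path? Counted from the start, the final form is 3.5 kcal/mol higher. The guess for the end minus the start, 3.2 kcal/mol, ended up 0.3 kcal/mol too low. From the boat-like form, you pay 3.8 kcal/mol for the reverse step. This is the first leg of a ring inversion; the way on to the other chair was not computed.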